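Bonds to account for in `COc1cc[n:7]cc1.C1CC1[C:3](=[O:6])[O:8][OH:2]>>COc1cc[n+:7]([O-:2])cc1.C1CC1[C:3]([OH:6])=[O:8]`: N7-O2 forms, H2-O6 forms, O2-H2 breaks and O2-O8 breaks. On the peracid side, C3-O6 drops to a single bond and O8-C3 rises to a double bond. So O2 leaves O8 and ends up on N7, and H2 passes from O2 to O6. The product ring carries a formal plus charge on N7 and a formal minus charge on O2. The pyridine ring has six atoms, with the methoxy group on the carbon opposite N7; the peracid has a three-membered carbon ring attached to C3.

As drawn, from left to right, this step is an oxidation of a pyridine at nitrogen to its N-oxide by a peracid.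

How high does the saddle point stand above the two separated molecules? And how does that number shift with the kind of energy, the level of theory and the medium?

Energies are given in electronic energy at ωB97M-V/def2-TZVP//B3LYP-D3(BJ)/def2-SVP in the gas phase and a barrier is counted from the separated molecules, unless something else is named. Starting from the bare electronic energy, the step has a 21.6 kcal/mol barrier at ωB97M-V/def2-TZVP//B3LYP-D3(BJ)/def2-SVP in the gas phase, in electronic energy, above the separated molecules.

Now go through the kinds of energy. With zero-point energy included, the step has a 21.4 kcal/mol barrier at ωB97M-V/def2-TZVP//B3LYP-D3(BJ)/def2-SVP in the gas phase, in electronic energy with zero-point energy, above the separated molecules. Enthalpy comes next, with a 21.5 kcal/mol barrier at ωB97M-V/def2-TZVP//B3LYP-D3(BJ)/def2-SVP in the gas phase, in enthalpy, above the separated molecules. Free energy is the next kind, and the calculation places a 31.9 kcal/mol barrier at ωB97M-V/def2-TZVP//B3LYP-D3(BJ)/def2-SVP in the gas phase, in free energy (harmonic, 1 atm), above the separated molecules.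

The treatment of low modes after Grimme gives each vibration an entropy between that of a harmonic oscillator and that of a free rotor, closer to the rotor the softer the vibration, while zero-point energy and enthalpy stay harmonic. With this treatment the step has a 33.9 kcal/mol barrier at ωB97M-V/def2-TZVP//B3LYP-D3(BJ)/def2-SVP in the gas phase, in free energy (low modes after Grimme, 1 atm), above the separated molecules.

The standard state is the remaining choice. The harmonic treatment then comes to a 30.0 kcal/mol barrier at ωB97M-V/def2-TZVP//B3LYP-D3(BJ)/def2-SVP in the gas phase, in free energy (harmonic, 1 M), above the separated molecules. The low-mode treatment comes to a 32.0 kcal/mol barrier at ωB97M-V/def2-TZVP//B3LYP-D3(BJ)/def2-SVP in the gas phase, in free energy (low modes after Grimme, 1 M), above the separated molecules.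

Now the level of theory, back on electronic energy. On the geometries optimised at B3LYP-D3(BJ)/def2-SVP, the saddle point's and those of the minima on both sides, the barrier in electronic energy above the separated molecules in the gas phase comes to 11.0 kcal/mol at B3LYP-D3(BJ)/def2-SVP, 13.7 kcal/mol at B3LYP/6-31G(d), 11.1 kcal/mol at B3LYP-D3(BJ)/6-31G(d), 19.2 kcal/mol at ωB97X-D/def2-SVP and 21.6 kcal/mol at ωB97M-V/def2-TZVP. Taken one at a time, with B3LYP-D3(BJ)/def2-SVP as the reference, B3LYP/6-31G(d)//B3LYP-D3(BJ)/def2-SVP gives a barrier, counted from the separated molecules, that is 2.7 kcal/mol higher, in electronic energy in the gas phase. Next in line, with B3LYP-D3(BJ)/def2-SVP as the reference, B3LYP-D3(BJ)/6-31G(d)//B3LYP-D3(BJ)/def2-SVP moves the barrier, counted from the separated molecules, by no more than 0.1 kcal/mol, in electronic energy in the gas phase: the two values count as about the same. Finally, with B3LYP-D3(BJ)/def2-SVP as the reference, ωB97X-D/def2-SVP//B3LYP-D3(BJ)/def2-SVP gives a barrier, counted from the separated molecules, that is 8.2 kcal/mol higher, in electronic energy in the gas phase.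

The medium comes last, with two solvents and two continuum models for each. The barrier, counted from the separated molecules, falls by 5.6 kcal/mol on the way from the gas phase into a conductor-like polarizable continuum model of acetonitrile, at B3LYP-D3(BJ)/def2-SVP, in electronic energy, and the barrier, counted from the separated molecules, falls by 4.3 kcal/mol on the way from the gas phase into the SMD (solvation model based on density) continuum model of acetonitrile, at B3LYP-D3(BJ)/def2-SVP, in electronic energy. For the second solvent, the barrier, counted from the separated molecules, falls by 3.0 kcal/mol on the way from the gas phase into a conductor-like polarizable continuum model of toluene, at B3LYP-D3(BJ)/def2-SVP, in electronic energy, and the barrier, counted from the separated molecules, falls by 2.5 kcal/mol on the way from the gas phase into the SMD (solvation model based on density) continuum model of toluene, at B3LYP-D3(BJ)/def2-SVP, in electronic energy.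

Where does the step lead? The path has a reaction energy of -24.6 kcal/mol at ωB97M-V/def2-TZVP//B3LYP-D3(BJ)/def2-SVP in the gas phase, in electronic energy, between the minima at the two ends of the path. It also has a reaction energy of -28.1 kcal/mol at B3LYP-D3(BJ)/def2-SVP in the gas phase, in electronic energy, between the minima at the two ends of the path.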